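`COC(=O)C[C:4]#[N+:9][S-:8].c1cc([CH:1]=[CH2:7])co1>>COC(=O)C[C:4]1=[N:9][S:8][C@H:1](c2ccoc2)[CH2:7]1`

`CCC[C:4]#[N+:9][S-:8].c1cc([CH:1]=[CH2:7])co1>>CCC[C:4]1=[N:9][S:8][C@@H:1](c2ccoc2)[CH2:7]1`

Taken from left to right as drawn, the one reaction is a 1,3-dipolar cycloaddition of a nitrile sulfide to an alkene and so is the other.

One group differs between the two drawings: the (methoxycarbonyl)methyl member carries a methylene bearing a methyl ester where the propyl member carries an unbranched chain of three carbons. On the left-hand side of each reaction stand two molecules. One is the nitrile sulfide, in which C4 is triple-bonded to N9 and N9 is bonded to S8, with a formal plus charge on N9 and a formal minus charge on S8. The other, common to both reactions, is a furan ring bearing a vinyl group, whose alkene carbons are C1, bonded to the furan ring, and the terminal C7. On the right-hand side of each reaction stands one molecule with no formal charges, built on a five-membered ring of C4, N9, S8, C1 and C7. Two bonds form, C4-C7 and S8-C1, and these close the ring. C4-N9 is a double bond on the right-hand side, and C7-C1 drops to a single bond. The differing group sits directly on C4, an atom whose bonds change, on both sides of both reactions: on the left it is bonded to the nitrile carbon, and on the right to the ring carbon that is double-bonded to N9. In the (methoxycarbonyl)methyl member the ester lies one carbon away from C4, beyond the methylene.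

The four numbers rest on the structures optimised at B3LYP-D3(BJ)/def2-SVP, on which the harmonic frequencies are computed at the same level; the four reaction energies are computed at B3LYP-D3(BJ)/def2-SVP for the gas phase; lower means further towards the negative; at 1.0 kcal/mol or less apart, two reaction energies are too close to call; for both members the reaction energy is taken between the separate, relaxed molecules of the two sides, right-hand side less left-hand side; each free energy is that of ideal gases at 1 atm and 298.15 K; a product that is one molecule has less free motion than the two reactants had, and only the free energy counts that loss of entropy.

In electronic energy, -47.1 kcal/mol is computed as the reaction energy of the (methoxycarbonyl)methyl member, -41.4 kcal/mol as that of the propyl member: the (methoxycarbonyl)methyl member is lower in reaction energy by 5.7 kcal/mol.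

The reaction energies in free energy are -28.9 kcal/mol (the (methoxycarbonyl)methyl member) and -24.7 kcal/mol (the propyl member); the difference comes to 4.2 kcal/mol, and the lower value belongs to the (methoxycarbonyl)methyl member.

Subtracting the (methoxycarbonyl)methyl member's reaction energy from the propyl member's gives the energy of a formal exchange: the propyl member's reaction forwards, the (methoxycarbonyl)methyl member's backwards.

On going from electronic energy to free energy the reaction energy of the (methoxycarbonyl)methyl member shifts by +18.2 kcal/mol, the one of the propyl member by +16.7 kcal/mol; that takes the difference from +5.7 kcal/mol to +4.2 kcal/mol: a change of 1.5 kcal/mol.

For 1,131 pairs from 621 reactions of the class, 0.7 kcal/mol is the median size of a difference's change, 17.4 kcal/mol that of a reaction energy's shift; in eight pairs out of ten the change is 1.4 kcal/mol or less; of 879 pairs with a lower member in electronic energy, that member is still the lower in free energy in 802, the other one in none, and the call is too close in 77; this pair was itself counted.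

In the case of one more pair from this class, take the difference as it stands in electronic energy and use that value in free energy: eight pairs out of ten stay within 1.4 kcal/mol; the lower member stays the lower in 802 of 879 pairs that can be ranked; one reaction energy alone shifts by 17.4 kcal/mol in the median, at least double the 0.7 kcal/mol of a difference; the accuracy of the harmonic treatment is not what these counts test.

The rule, applied to this pair, misses by 1.5 kcal/mol, outside the 1.4 kcal/mol allowed; the ranking is the same both times: the (methoxycarbonyl)methyl member lies lower in electronic energy and in free energy.

How often such an estimate holds was counted on some computed cases of the class; for further cases it may hold less often.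

On the same geometries the more reliable ωB97M-V/def2-TZVP gives electronic reaction energies of -53.8 kcal/mol for the (methoxycarbonyl)methyl member and -48.4 kcal/mol for the propyl member.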